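Notes to self on this ring closure, for later. In `C/[N:8]=[N+:6](/C)[O-:5]` both nitrogens carry a methyl group. N8 has its methyl and a double bond to N6. N6 has the other methyl, that same double bond and a formal positive charge, and it is also joined to O5, which holds the formal negative charge and has no other substituent. So the chain O5, N6, N8 has two ends: a bare oxygen at one end and a nitrogen with a methyl on it at the other. In `C[CH:9]=[CH2:3]` the double bond runs between C9, which carries the methyl group and one hydrogen, and C3, a methylene end with nothing else on it.

The product `C[N:8]1[N:6](C)[O:5][CH2:3][C@@H:9]1C` is a saturated ring of five atoms, running N8, N6, O5, C3, C9 and back to N8, with methyl groups on N8, N6 and C9. The formal charges are gone in the drawing, and C9 is drawn with a defined configuration. All atoms of both reactants end up in this one product, and each methyl group stays on the atom where it started.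

Reading off the drawings, two bonds form: N8-C9 and O5-C3. Each carbon picks a different partner, the methyl-bearing C9 going to N8 and the methylene end C3 going to O5. N8-N6 drops to a single bond, and C9-C3 drops to a single bond. The transition state of this step is exo, and its reacting atoms form a ring of five atoms.

Three things are open. Where along the path does the transition state lie? How high is it? And do N8-C9 and O5-C3 change together or one after the other?

For the bookkeeping, the level is B3LYP-D3(BJ)/def2-SVP in the gas phase and the energies are given in electronic energy, unless something else is named; a barrier is counted from the complex of the two partners. Also, bond orders are Wiberg bond orders in the IAO basis.

Start on the reactant side of the stretch and look at the two gaps that have to close, N8 to C9 and O5 to C3. At 24% of the stretch of the path in which the bonds change the electronic energy at B3LYP-D3(BJ)/def2-SVP in the gas phase is 20.9 kcal/mol above the complex of the two partners, with N8-C9 at 2.40 Å (bond order 0.14), O5-C3 at 2.26 Å (0.15).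

Next thing to watch: how the distance and the bond order of each new bond stand at the saddle point. The transition state lies at 53% of the stretch of the path in which the bonds change. Judged by how far the bond changes have come, the transition state is central. Now the same two contacts at that place, N8 to C9 and O5 to C3. At 53% of the stretch of the path in which the bonds change the electronic energy at B3LYP-D3(BJ)/def2-SVP in the gas phase is 30.4 kcal/mol above the complex of the two partners, with N8-C9 at 2.09 Å (bond order 0.45), O5-C3 at 1.97 Å (0.46).

That leaves the height of the saddle point. The climb comes out as a barrier of 30.4 kcal/mol in electronic energy above the complex of the two partners at B3LYP-D3(BJ)/def2-SVP in the gas phase. Beside that number I keep a barrier of 34.1 kcal/mol in electronic energy above the complex of the two partners at ωB97M-V/def2-TZVP//B3LYP-D3(BJ)/def2-SVP in the gas phase.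

Final question, the sequence of the two new bonds. O5-C3 and N8-C9 are about equally far along at the transition state, and along the path O5-C3 and N8-C9 change together.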